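Bonds to make and to change, read off the labels in this drawing: `CC(=O)O/[CH:7]=[CH:3]/[CH:1]=[CH2:9].N#C/[CH:8]=[CH:4]/Cl>>CC(=O)O[C@H:7]1[CH:3]=[CH:1][CH2:9][C@@H:8](C#N)[C@@H:4]1Cl`. The step drawn here, read from left to right, is a Diels-Alder reaction.

Two bonds form: C9-C8 and C7-C4. No bond breaks; the other four changes are changes of bond order. Now the partners, as drawn. The first molecule is a chain of four carbons, C7, C3, C1 and C9, with double bonds C3-C7 and C9-C1 joined through the single bond C1-C3. C9 is a methylene end with two hydrogens. C7, at the other end, carries one hydrogen and the acetate group, attached through its oxygen, and the double bond C3-C7 is drawn E. The second molecule has just one carbon-carbon double bond, C8-C4, also drawn E. C8 carries the cyano group and C4 carries the chlorine, and each of these carbons keeps one hydrogen.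

C9-C1 drops to a single bond, as do C3-C7 and C8-C4, while C1-C3 rises to a double bond. The acetate group, the cyano group and the chlorine stay attached as they are, and none of their bonds changes. At the saddle point the reacting atoms form a ring of six atoms, and the transition state is endo.

The product has a new six-membered carbon ring. In it, C7 bears the acetate oxygen and is bonded to C4, which bears the chlorine, and C8 bears the cyano group and is bonded to the methylene C9. C7, C8 and C4 are drawn as stereocentres.

The geometries come from B3LYP-D3(BJ)/def2-SVP; the barriers, electronic energies in the gas phase, count from the separated molecules. This step's barrier is 13.8 kcal/mol at B3LYP-D3(BJ)/def2-SVP and 20.1 kcal/mol at ωB97M-V/def2-TZVP: it moves by +6.3 kcal/mol. Among the 3,831 steps of its class computed alike the median move is +6.7 kcal/mol; between +4.2 kcal/mol and +8.0 kcal/mol lie eight of ten: this step lies inside that span. What to allow for on a next step of this class computed alike: 2.5 kcal/mol around the barrier at B3LYP-D3(BJ)/def2-SVP with the class's median added, as in eight of ten or more of these steps. For this step too the sum came within the allowance: 20.5 kcal/mol, 0.4 kcal/mol from its barrier at ωB97M-V/def2-TZVP.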